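The bonds to be made and broken can be read from the drawn reaction, `CC(C)[C-:5]([CH:2]=[CH2:6])[N+:4]#[C:7]C>>CC(C)[C:5]1=[CH:2][CH2:6][C:7](C)=[N:4]1`. The step drawn here, read from left to right, is a 1,5-electrocyclisation of a C-vinyl nitrile ylide. One bond has to be made, C7-C6, and no pair of atoms comes apart. The reactant is an open chain, neutral overall, with a formal negative charge on C5 and a formal positive charge on N4. C7, the carbon of the triple bond to nitrogen, carries a methyl group. C5 carries an isopropyl group and a vinyl group, with C2 as the inner carbon of that vinyl group and C6 as its methylene end. The product is a five-membered ring made of C5, C2, C6, C7 and N4, with no formal charges. The new bond C7-C6 closes this ring, joining the methyl-bearing carbon to the methylene end. C2-C6 drops to a single bond, and C5-C2 rises to a double bond. The triple bond to nitrogen appears in the product as a double bond within the ring. Both reaction energies are differences between the reactant and the product, each at its lowest located minimum, product side less reactant side; geometries, harmonic frequencies and energies are all computed at B3LYP-D3(BJ)/def2-SVP in the gas phase; the class is one in which one molecule becomes another; 298.15 K, every species an ideal gas at 1 atm. In electronic energy the reaction energy is -43.1 kcal/mol, in free energy -39.8 kcal/mol: this step's correction comes to +3.3 kcal/mol. The correction splits into +0.9 kcal/mol from zero-point energy and thermal enthalpy and +2.4 kcal/mol from the entropy term. Leaving the class aside and counting all 14,077 computed steps in which one molecule becomes another, none larger than 26 non-hydrogen atoms, the median of the corrections is 0.0 kcal/mol and four in five fall between -1.7 kcal/mol and +2.8 kcal/mol; so a step of no known class is estimated by its electronic reaction energy unchanged, with 2.8 kcal/mol as the margin. In this one class 99 steps are counted: median correction +3.4 kcal/mol, four fifths of them between +2.6 kcal/mol and +4.0 kcal/mol; the step told here stands inside that range. The reaction energy in free energy of a further step of this class is estimated by its electronic reaction energy plus 3.4 kcal/mol, the margin being 0.8 kcal/mol, that range's farthest reach from its median; both margins are on the correction between the two kinds of energy, neither on the level's own error. Here the rule by the count of molecules leaves -43.1 kcal/mol as it stands, and the calculation gives -39.8 kcal/mol: a gap of 3.3 kcal/mol, outside that rule's margin of 2.8 kcal/mol. Worked with the class's median, -43.1 kcal/mol plus 3.4 kcal/mol comes to -39.7 kcal/mol, 0.1 kcal/mol from the computed -39.8 kcal/mol, inside the class's margin of 0.8 kcal/mol; the nearer estimate is the class's. B3LYP-D3(BJ)/def2-SVP puts this step's electronic reaction energy too high: on the same geometries ωB97M-V/def2-TZVP gives -52.6 kcal/mol.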